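`N#CC[N:4]=[N+:7]=[N-:1].CO[C:2]1=[CH:5]CCC1=O>>CO[C@:2]12C(=O)CC[C@H:5]1[N:1]=[N:7][N:4]2CC#N`

`C[N:4]=[N+:7]=[N-:1].CO[C:2]1=[CH:5]CCC1=O>>CO[C@:2]12C(=O)CC[C@H:5]1[N:1]=[N:7][N:4]2C`

The two reactions shown share their class: either one, taken from left to right as drawn, is a 1,3-dipolar cycloaddition of an azide to an alkene.

The single change between the two structures is the group on N4: a cyanomethyl group in the cyanomethyl member, a methyl group in the methyl member. On the left-hand side of each reaction stand two separate molecules: the azide, with its chain of N4, N7 and N1, and a five-membered ring ketone whose ring double bond joins C2, which carries the methoxy group, to C5, which carries one hydrogen. On the right-hand side stands one molecule of two fused five-membered rings, the new one made up of N1, N7, N4, C2 and C5 and sharing C2-C5 with the carbon ring. Two bonds are new on the right-hand side, N4-C2 and N1-C5. C2-C5 drops to a single bond, as does N4-N7, and the formal charges drawn on N7 and N1 are gone. The varied group sits directly on N4, one of the atoms whose bonds change, on both sides: on the end of the azide chain at the left, and on the ring nitrogen bonded to C2 at the right. In the cyanomethyl member, a methylene carbon is the atom attached to N4, and the cyano group is attached to that carbon.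

What is compared throughout is the electronic reaction energy in the gas phase; a reaction energy is, for both members, the difference between the separate, relaxed molecules of the two sides, left-hand side subtracted from right-hand side; the structures of reactants and products were optimised once, at B3LYP-D3(BJ)/def2-SVP, and both levels use them; two reaction energies within 1.0 kcal/mol of each other are too close to call; otherwise the more negative one is named as the lower.

The cyanomethyl member's reaction energy at M06-2X/def2-TZVP amounts to -25.1 kcal/mol, the methyl member's to -21.8 kcal/mol: a difference of 3.3 kcal/mol, and the cyanomethyl member lies lower.

Taken at ωB97M-V/def2-TZVP, the reaction energy is -29.2 kcal/mol in the cyanomethyl member's case and -25.9 kcal/mol in the methyl member's, so that the cyanomethyl member lies 3.3 kcal/mol lower.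

The difference, the methyl member's reaction energy less the cyanomethyl member's, is itself a reaction energy: that of a formal exchange, the methyl member's reaction run forwards and the cyanomethyl member's run backwards.

Between M06-2X/def2-TZVP and ωB97M-V/def2-TZVP the shifts in reaction energy are -4.1 kcal/mol for the cyanomethyl member, -4.1 kcal/mol for the methyl member; the difference is +3.3 kcal/mol both times: unchanged to the tenth.

For 837 counted pairs from 758 reactions of the class, one reaction energy shifts by 3.3 kcal/mol and a pair's difference by 0.2 kcal/mol (median sizes); in eight pairs out of ten the difference changes by 0.4 kcal/mol at most; 538 pairs can be ranked at M06-2X/def2-TZVP, and at ωB97M-V/def2-TZVP the ranking is unchanged in 514, reversed in none and lost, as too close, in 24; this pair is one of the pairs counted for the class.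

On a further pair from this class, the difference at ωB97M-V/def2-TZVP can be put equal to the one at M06-2X/def2-TZVP, a rule that is off by 0.4 kcal/mol or less eight times out of ten; of the 538 ranked pairs the ranking survives in 514; a difference changes by 0.2 kcal/mol in the median, a reaction energy on its own shifts by 3.3 kcal/mol: at least twice as much; whether either level is right in itself, these counts do not say.

The rule holds exactly here: the difference is the same to the tenth at both settings; the ranking is the same both times: the cyanomethyl member lies lower at M06-2X/def2-TZVP and at ωB97M-V/def2-TZVP.

How often such an estimate holds was counted on some computed cases of the class; for further cases it may hold less often.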